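The question: starting from one reactant, how do the boat path and the chair path of its rearrangement differ, and what barrier does each path have?

The reactant, with its reacting atoms labelled, is `C/[CH:1]=[CH:5]/[CH2:9][CH2:4]/[CH:6]=[CH:3]/c1ccco1`. Read along the chain, a methyl group sits on C1. C1 is double-bonded to C5, C5 is joined to the methylene carbon C9, and C9 is joined to the other methylene carbon C4. C4 is joined to C6, C6 is double-bonded to C3, and C3 carries the furyl group. Both double bonds are drawn trans. Each end of the reacting chain thus bears one group, methyl on C1 and furyl on C3, and the single bond C9-C4 stands at the middle of the chain.

The bonds that change can be read from the two sides of the reaction. C1-C3 forms and C9-C4 breaks. C5-C9 rises to a double bond and C4-C6 rises to a double bond, while C1-C5 drops to a single bond and C6-C3 drops to a single bond. This list is the same on both paths, and the fork lies in the shape. At each transition state the reacting atoms form a ring of six atoms, a boat on one path and a chair on the other. The boat path ends at `[CH2:9]=[CH:5][C@H:1](C)[C@@H:3]([CH:6]=[CH2:4])c1ccco1` and the chair path at `[CH2:4]=[CH:6][C@H:3](c1ccco1)[C@@H:1](C)[CH:5]=[CH2:9]`. The two products have the same connectivity and differ in the relative configuration at C1 and C3.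

The forecaster reasoned that the chair would place the methyl group and the furyl group in pseudo-equatorial positions. The forecaster reasoned that the chair would keep the two developing allyl fragments staggered. It thought that the boat would eclipse those fragments and would force the groups on C1 and C3 closer to one another. It argued that nothing in this open chain would favour the boat, with no ring to pin the chain in that shape. The forecaster expected that the chair path would have the lower barrier. It judged that the gap would have the size typical of an acyclic diene with one aryl and one alkyl terminal substituent.

Barriers are counted from the reactant at its lowest located minimum; unless something else is named they are given in electronic energy, in the gas phase, at ωB97M-V/def2-TZVP//B3LYP-D3(BJ)/def2-SVP. On the two barriers, the blind forecast that the chair path would have the lower barrier holds: the barrier in electronic energy above the reactant at its lowest located minimum at ωB97M-V/def2-TZVP//B3LYP-D3(BJ)/def2-SVP in the gas phase on the chair path, 40.1 kcal/mol, is lower than that on the boat path, 48.4 kcal/mol. The blind forecast of 5.0 kcal/mol for the gap by which the chair path would lie below the other, both barriers taken in electronic energy above the reactant at its lowest located minimum at ωB97M-V/def2-TZVP//B3LYP-D3(BJ)/def2-SVP in the gas phase, came out 3.3 kcal/mol too small. The chair path is favoured over the boat path, of the paths computed; the barrier in electronic energy above the reactant at its lowest located minimum at ωB97M-V/def2-TZVP//B3LYP-D3(BJ)/def2-SVP in the gas phase of the chair path lies 8.3 kcal/mol below that of the boat path.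

The two transition states can now be followed through the bonds that change. The bond orders are of Wiberg's kind, in the IAO basis, at B3LYP-D3(BJ)/def2-SVP. Taking the boat path next, C1-C3 stands at 35% of its change in bond order at the boat transition state, and C9-C4 stands at 73% of its change in bond order. At the boat transition state, C1-C3 is less advanced than C9-C4. Taking the chair path in the same way, C1-C3 stands at 43% of its change in bond order at the chair transition state, and C9-C4 stands at 67% of its change in bond order. C9-C4 is further along than C1-C3 at the chair transition state.

Setting the two paths side by side, the mean share of their change in bond order that the two forming and breaking bonds have made at the boat transition state, 54%, and that at the chair transition state, 55%, are about the same. As one figure for each path, the synchronicity at the chair transition state, 0.79, is larger than that at the boat transition state, 0.65. On where the saddle point stands along the path, the transition state is central in both paths. The two sides of the reaction come next, and the reaction energy in electronic energy between the separate, relaxed molecules of the two sides at ωB97M-V/def2-TZVP//B3LYP-D3(BJ)/def2-SVP in the gas phase on the boat path, 6.3 kcal/mol, and that on the chair path, 5.8 kcal/mol, are about the same. One pair of barriers remains: the barrier in electronic energy above the reactant at its lowest located minimum at B3LYP-D3(BJ)/def2-SVP in the gas phase on the chair path, 34.3 kcal/mol, is lower than that on the boat path, 40.3 kcal/mol.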